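`Fc1c(F)c(F)c(/[CH:6]=[CH:7]\[CH2:3][O:4][C:2]#[N:8])c(F)c1F`

On C6 of `Fc1c(F)c(F)c(/[CH:6]=[CH:7]\[CH2:3][O:4][C:2]#[N:8])c(F)c1F` sits a pentafluorophenyl group; on C6 of `C1CCC(/[CH:6]=[CH:7]\[CH2:3][O:4][C:2]#[N:8])C1` sits a cyclopentyl group. All else is alike in the two molecules. C6 is doubly bonded to C7, C7 is joined to the methylene carbon C3, C3 carries O4, and O4 carries the cyano carbon C2 with N8 at its end.

What must happen to these atoms? The reaction as drawn is `Fc1c(F)c(F)c(/[CH:6]=[CH:7]\[CH2:3][O:4][C:2]#[N:8])c(F)c1F>>Fc1c(F)c(F)c([C@H:6]([N:8]=[C:2]=[O:4])[CH:7]=[CH2:3])c(F)c1F`. N8-C6 forms and O4-C3 breaks, while C3-C7 and C2-O4 rise to double bonds, C2-N8 drops from a triple to a double bond and C7-C6 drops to a single bond. In both members the reacting atoms form a ring of six atoms at the transition state. The group that was changed stands on an atom that gains a bond.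

What should that group do to the barrier? The forecaster expected the three-carbon fragment to carry partial positive character at the transition state. It reasoned that the cyclopentyl group would donate electron density and support that character. The forecaster expected the pentafluorophenyl group to withdraw electron density and destabilize that structure. It also reasoned that the ring would conjugate with the C6-C7 double bond in the reactant and that some of this stabilization would be forfeited. The forecaster concluded that the cyclopentyl member would have the lower barrier, and it guessed a size for the gap.

Energies are given in electronic energy at ωB97M-V/def2-TZVP//B3LYP-D3(BJ)/def2-SVP in the gas phase, unless something else is named, and a barrier is counted from the reactant at its lowest located minimum. The blind forecast that the cyclopentyl member would have the lower barrier holds: the barrier in electronic energy above the reactant at its lowest located minimum at ωB97M-V/def2-TZVP//B3LYP-D3(BJ)/def2-SVP in the gas phase for the cyclopentyl member, 19.0 kcal/mol, is lower than that for the pentafluorophenyl member, 22.6 kcal/mol. In the calculation, the barrier in electronic energy above the reactant at its lowest located minimum at ωB97M-V/def2-TZVP//B3LYP-D3(BJ)/def2-SVP in the gas phase of the pentafluorophenyl member lies 3.6 kcal/mol above that of the cyclopentyl member. The blind forecast of 3.0 kcal/mol for the gap by which the cyclopentyl member would lie below the other, both barriers taken in electronic energy above the reactant at its lowest located minimum at ωB97M-V/def2-TZVP//B3LYP-D3(BJ)/def2-SVP in the gas phase, came out 0.6 kcal/mol too small, which counts as a hit.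

What do the two transition states look like at the carbon that bears the group? In the optimised structures, N8-C6 at the transition state of the pentafluorophenyl member, 2.47 Å, is shorter than that bond at the transition state of the cyclopentyl member, 2.52 Å.

And the bond that breaks? Here O4-C3 at the transition state of the cyclopentyl member, 2.04 Å, is shorter than that bond at the transition state of the pentafluorophenyl member, 2.10 Å.

How far has each bond come within its own member? By bond order is meant the Wiberg bond order in the IAO basis, at B3LYP-D3(BJ)/def2-SVP. O4-C3 is further along than N8-C6 at the transition state of the cyclopentyl member, and O4-C3 is further along than N8-C6 at the transition state of the pentafluorophenyl member. Set side by side, the two members are about the same in the mean share of their change in bond order that the two forming and breaking bonds have made and the synchronicity, all at the transition state.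

Where does the step end? The products are `[CH2:3]=[CH:7][C@@H:6]([N:8]=[C:2]=[O:4])c1c(F)c(F)c(F)c(F)c1F` and `[CH2:3]=[CH:7][C@H:6]([N:8]=[C:2]=[O:4])C1CCCC1`, each with the nitrogen of the isocyanate group on C6 and a terminal double bond between C7 and C3. For the whole step, the reaction energy in electronic energy between the reactant and the product, each at its lowest located minimum at ωB97M-V/def2-TZVP//B3LYP-D3(BJ)/def2-SVP in the gas phase for the cyclopentyl member, -27.0 kcal/mol, is lower than that for the pentafluorophenyl member, -24.7 kcal/mol.

How far does the effect on the barrier hang on the level of theory? The barrier in electronic energy above the reactant at its lowest located minimum at B3LYP-D3(BJ)/def2-SVP in the gas phase for the cyclopentyl member, 15.0 kcal/mol, is lower than that for the pentafluorophenyl member, 16.6 kcal/mol.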